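How high is the barrier of the step `COC(=O)C[N:1]=[N+:9]=[N-:4].c1coc([C:8]#[CH:7])c1>>COC(=O)C[n:1]1[n:9][n:4][c:8](-c2ccco2)[cH:7]1` at each of three levels of theory, and what is its reaction energy at each?

Two bonds have to be made, N1-C7 and N4-C8, and the drawing shows no bond that breaks outright. N1 is the azide nitrogen that carries the methylene carbon of the ester side chain, N9 is the central nitrogen and N4 the terminal one. In the alkyne, C8 carries the furan ring and C7 carries the hydrogen. N1 joins the carbon that bears the hydrogen and N4 joins the carbon that bears the furan ring, so the chain N1, N9, N4 and the pair C7, C8 close into a ring. The product `COC(=O)C[n:1]1[cH:7][c:8](-c2ccco2)[n:4][n:9]1` holds a five-membered ring of three adjacent nitrogen atoms and two carbon atoms. The ester side chain stays on N1 and the furan ring on C8, and C7 keeps its hydrogen.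

The step drawn here, read from left to right, is a 1,3-dipolar cycloaddition of an azide to an alkyne.

The saddle point of this step and the minima on both sides were optimised at B3LYP-D3(BJ)/def2-SVP in the gas phase. B3LYP-D3(BJ)/6-31G(d) and M06-2X/6-311+G(d,p) are single points on those geometries. The first of these has another basis set; the second has both another functional and another basis set. What does going from the geometry's own level to each of the two do to the barrier? And how high is the barrier at each level?

Unless something else is named, barriers are counted from the separated molecules and given in electronic energy, in the gas phase, at B3LYP-D3(BJ)/def2-SVP. Taking the change of basis set alone to begin with, set against B3LYP-D3(BJ)/def2-SVP, B3LYP-D3(BJ)/6-31G(d)//B3LYP-D3(BJ)/def2-SVP moves the barrier, counted from the separated molecules, by 0.7 kcal/mol: the two values count as about the same; both barriers are in electronic energy in the gas phase. For the second single point, set against B3LYP-D3(BJ)/def2-SVP, M06-2X/6-311+G(d,p)//B3LYP-D3(BJ)/def2-SVP raises the barrier, counted from the separated molecules, by 5.6 kcal/mol; both barriers are in electronic energy in the gas phase.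

Now the barriers themselves, beginning with the geometry's own level.

With the saddle point and the minima on both sides kept as optimised at B3LYP-D3(BJ)/def2-SVP, the barrier in electronic energy above the separated molecules in the gas phase comes to 12.8 kcal/mol at B3LYP-D3(BJ)/def2-SVP, 12.1 kcal/mol at B3LYP-D3(BJ)/6-31G(d) and 18.4 kcal/mol at M06-2X/6-311+G(d,p).

What energy lies between the two sides of the step at the same three levels?

The step has a reaction energy of -76.2 kcal/mol at B3LYP-D3(BJ)/def2-SVP in the gas phase, in electronic energy, between the separate, relaxed molecules of the two sides. Next comes a reaction energy of -77.1 kcal/mol at B3LYP-D3(BJ)/6-31G(d)//B3LYP-D3(BJ)/def2-SVP in the gas phase, in electronic energy, between the separate, relaxed molecules of the two sides. The third entry is a reaction energy of -75.4 kcal/mol at M06-2X/6-311+G(d,p)//B3LYP-D3(BJ)/def2-SVP in the gas phase, in electronic energy, between the separate, relaxed molecules of the two sides.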